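What does "the barrier" mean for the step `C/[C:8](C(=O)C(F)(F)F)=[S+:1]\[O-:9].FC(F)C[C:4]#[CH:6]>>C[C@@:8]1(C(=O)C(F)(F)F)[S:1][O:9][C:4](CC(F)F)=[CH:6]1`?

Two bonds have to be made here: C8-C6 and O9-C4. The alkyne carbons are C4 and C6; C4 carries the difluoroethyl group and C6 carries the terminal hydrogen. C8 carries a methyl group and the trifluoroacetyl group, and it is joined to S1, which holds O9. C8-S1 drops to a single bond, and C6-C4 drops to a double bond. The drawing ends in a ring of five atoms: C8, S1, O9, C4 and C6. The step drawn here, read from left to right, is a 1,3-dipolar cycloaddition of a sulfine (a thiocarbonyl oxide) to an alkyne. This sulfine has two forms, and this step starts from the one with the larger group on carbon across from the oxygen; its barrier and reaction energy count from that form alone.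

Your question splits into three. How high does the saddle point stand? What becomes of that height when the kind of energy changes? And from which starting point is it counted?

Start with the convention: what follows is electronic energy at ωB97M-V/def2-TZVP on geometries from B3LYP-D3(BJ)/def2-SVP in the gas phase, with each barrier counted from the separated molecules, wherever nothing else is named. On that footing the step has a barrier of 23.0 kcal/mol above the separated molecules, in electronic energy at ωB97M-V/def2-TZVP//B3LYP-D3(BJ)/def2-SVP in the gas phase.

Now go through the kinds of energy, one at a time. Zero-point energy is the vibrational energy that a molecule keeps even at absolute zero. With that term included, the step has a barrier of 23.9 kcal/mol above the separated molecules, in electronic energy with zero-point energy at ωB97M-V/def2-TZVP//B3LYP-D3(BJ)/def2-SVP in the gas phase. Enthalpy comes next, and it gives a barrier of 23.3 kcal/mol above the separated molecules, in enthalpy at ωB97M-V/def2-TZVP//B3LYP-D3(BJ)/def2-SVP in the gas phase. In free energy, the harmonic treatment gives a barrier of 37.7 kcal/mol above the separated molecules, in free energy (harmonic, 1 atm) at ωB97M-V/def2-TZVP//B3LYP-D3(BJ)/def2-SVP in the gas phase. The low modes get a treatment of their own, and after Grimme they give a barrier of 38.4 kcal/mol above the separated molecules, in free energy (low modes after Grimme, 1 atm) at ωB97M-V/def2-TZVP//B3LYP-D3(BJ)/def2-SVP in the gas phase. Then comes the standard state. The harmonic treatment now stands at a barrier of 35.8 kcal/mol above the separated molecules, in free energy (harmonic, 1 M) at ωB97M-V/def2-TZVP//B3LYP-D3(BJ)/def2-SVP in the gas phase. The treatment of the low modes stands at a barrier of 36.5 kcal/mol above the separated molecules, in free energy (low modes after Grimme, 1 M) at ωB97M-V/def2-TZVP//B3LYP-D3(BJ)/def2-SVP in the gas phase. Each of these numbers belongs to the same saddle point.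

Now the zero of the count. Everything so far starts from the separated molecules. The two partners can also sit together as a complex, and that minimum at the reactant end of the path gives a zero of its own. Counted from there, the step has a barrier of 28.8 kcal/mol above the complex of the two partners, in electronic energy at ωB97M-V/def2-TZVP//B3LYP-D3(BJ)/def2-SVP in the gas phase. With zero-point energy, the same zero gives a barrier of 29.0 kcal/mol above the complex of the two partners, in electronic energy with zero-point energy at ωB97M-V/def2-TZVP//B3LYP-D3(BJ)/def2-SVP in the gas phase. Enthalpy gives a barrier of 27.8 kcal/mol above the complex of the two partners, in enthalpy at ωB97M-V/def2-TZVP//B3LYP-D3(BJ)/def2-SVP in the gas phase. The harmonic treatment gives a barrier of 32.2 kcal/mol above the complex of the two partners, in free energy (harmonic, 1 atm) at ωB97M-V/def2-TZVP//B3LYP-D3(BJ)/def2-SVP in the gas phase. The low modes after Grimme give a barrier of 30.9 kcal/mol above the complex of the two partners, in free energy (low modes after Grimme, 1 atm) at ωB97M-V/def2-TZVP//B3LYP-D3(BJ)/def2-SVP in the gas phase.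

How far apart do the two zeros lie? Counted from the complex of the two partners the barrier in electronic energy at B3LYP-D3(BJ)/def2-SVP in the gas phase is 8.8 kcal/mol higher than counted from the separated molecules. One caution: in a basis of this size each partner borrows the other's basis functions once the two are close, which lowers the complex and the transition state by a few kcal/mol against the separated molecules (basis-set superposition).

That leaves the end of the path, the closed ring. The step shows a -44.3 kcal/mol reaction energy between the minima at the two ends of the path, in electronic energy at ωB97M-V/def2-TZVP//B3LYP-D3(BJ)/def2-SVP in the gas phase. The same path shows a -50.3 kcal/mol reaction energy between the minima at the two ends of the path, in electronic energy at B3LYP-D3(BJ)/def2-SVP in the gas phase.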